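How far along its path does the saddle point of this step lie, and where does that place the step among the others of its class? At the reactant end of the path, before any bond has started to change, every atom of the step belongs to one neutral molecule, `CCCc1ccc(-c2nnn(C)n2)cc1`, and the reaction as drawn is `CCCc1ccc(-[c:9]2[n:2][n:3][n:4](C)[n:1]2)cc1>>CCCc1ccc([C:9]#[N+:1][N-:4]C)cc1.[N:2]#[N:3]`. As drawn, from left to right, this step is a loss of dinitrogen from a 2,5-disubstituted tetrazole to a nitrile imine.

The reactant holds a five-membered ring of one carbon and four nitrogens. A phenyl ring is attached to the ring carbon by a single bond, and that phenyl ring carries a straight propyl chain para to the tetrazole. One ring nitrogen bears a methyl group. In the labels, C9 is the ring carbon and bears the propylphenyl group, while N4 bears the methyl group. C9 and N4 are joined through N1 on one side of the ring and through N2 and N3 on the other.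

Two bonds break in this step: C9-N2 breaks and N4-N3 breaks. The atoms between these two bonds, N2 and N3, stay bonded to each other and leave as dinitrogen, `[N:2]#[N:3]`. N3-N2 is drawn as a triple bond in that product. The other three ring atoms remain linked in the sequence C9, N1, N4, and this open chain is the nitrile imine `CCCc1ccc([C:9]#[N+:1][N-:4]C)cc1`. C9-N1 is drawn as a triple bond there, with a positive formal charge on N1 and a negative formal charge on N4. No atom acquires a new bonding partner: C9-N1 and N3-N2 join atoms that were already neighbours in the ring. One molecule at the reactant end thus becomes two at the product end.

The substituents at the reacting atoms are two: the propylphenyl group on C9 and the methyl group on N4, and each stays on its atom from one end of the path to the other. N1, N2 and N3 bear no substituent. The propyl chain stands on the phenyl ring at the position para to the carbon bonded to C9, and none of its bonds is among those that change.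

How far a bond has come means the share that it has made of its change in Wiberg bond order between the path's two ends; energies are electronic, at B3LYP-D3(BJ)/def2-SVP, in the gas phase, counted from the minimum at the reactant end of the path. 44.0 kcal/mol up to the saddle point, +25.1 kcal/mol from end to end of the path. At the saddle point C9-N2 measures 1.83 Å (bond order 0.50) and N4-N3 measures 2.14 Å (bond order 0.34). 69%: so far, on the mean, the two breaking bonds have come at the saddle point; over 215 steps of the class, computed alike, the median is 68%, and the middle eight tenths run from 67% to 70%: this step lies at the upper edge of that span, within a point of its end. Up to a reaction energy of +18.9 kcal/mol, their median, these steps make up the less uphill half, with saddle points at a median of 68%; the other half at 68%: within a point of each other: in this class the two halves do not part; this step is of the more uphill half. From class to class: of the 116 classes computed alike, the third whose median reaction energies are the most downhill (-107.7 kcal/mol to -31.9 kcal/mol) has its classes' saddle points at a median of 27%, the middle third 40%, the third at the uphill end (-6.0 kcal/mol to +37.8 kcal/mol) 51%; this step's class, at +18.9 kcal/mol, is of the last third; for related steps textbooks know this direction, the more downhill the earlier the saddle point, as the Hammond postulate. Within 2 points of the median of this step's class: there lie eight of ten or more of its steps, and so much a next step of the class has to allow for.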